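Notes to self on a pair of methoxy shifts. The amino member is `C=[C:7]([O:9]C)/[C:5](N)=[C:6](\C)N>>C=[C:7]=[C:5](N)[C@:6](C)(N)[O:9]C` and the hydroxy member is `C=[C:7]([O:9]C)/[C:5](N)=[C:6](\C)O>>C=[C:7]=[C:5](N)[C@@:6](C)(O)[O:9]C`. Reading the drawings: O9 is the methoxy oxygen and sits on C7 in the reactant, and C7 also carries a terminal methylene group. C5 stands between C7 and C6 and bears an amino group in both members. C6 carries a methyl group plus the one group that varies, amino or hydroxy. C6-O9 forms and C7-O9 breaks. C5-C6 drops to a single bond, and C7-C5 rises to a double bond. The reacting atoms C7, C5, C6 and O9 make a ring of four atoms at the transition state. The changed group therefore sits directly on an atom that gains a bond.

What would one guess from the structures alone? The forecaster pictured a saddle point with the migrating oxygen bound to both carbon ends and carrying partial negative charge, and it reasoned that the three-carbon unit would take on cationic character. It argued that any group able to support positive charge at the receiving carbon should help. The forecaster reasoned that nitrogen would give its lone pair to such a carbon more readily than oxygen would. It also thought that the hydroxy group would pull electrons away inductively. The forecaster concluded that the amino member should have the lower barrier, by a moderate gap.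

Conventions before any energy: the level is B3LYP-D3/TZVP in the gas phase and the energies are given in electronic energy, unless something else is named; a barrier is counted from the reactant as the data set optimised it on its own. The energies are the RGD1 data set's own, at B3LYP-D3/TZVP; the set assigned each saddle point to its reaction with a trained classifier and reports no path followed from any of them at a DFT level; bond orders and charges are ours, at B3LYP-D3(BJ)/def2-SVP on the data set's geometries. On the two barriers: the blind forecast that the amino member would have the lower barrier holds: the barrier in electronic energy at B3LYP-D3/TZVP in the gas phase (above the reactant as the data set optimised it on its own) for the amino member, 63.1 kcal/mol, is lower than that for the hydroxy member, 71.4 kcal/mol. The calculation sets the two members side by side: the barrier in electronic energy at B3LYP-D3/TZVP in the gas phase (above the reactant as the data set optimised it on its own) of the hydroxy member lies 8.3 kcal/mol above that of the amino member. On the size of the gap: the blind forecast of 4.0 kcal/mol for the gap by which the amino member would lie below the other, both barriers taken in electronic energy at B3LYP-D3/TZVP in the gas phase (above the reactant as the data set optimised it on its own), came out 4.3 kcal/mol too small.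

Now the two saddle points side by side. The varied group is on C6, and the bond to ask about there is C6-O9: C6-O9 at the transition state of the amino member, 2.20 Å, is longer than that bond at the transition state of the hydroxy member, 1.81 Å. Within the amino member, C6-O9 at the transition state of the amino member, 2.20 Å, is longer than C7-O9, 2.08 Å. Within the hydroxy member, C7-O9 at the transition state of the hydroxy member, 1.72 Å, is shorter than C6-O9, 1.81 Å.

For charges and bond progress, bond orders are Wiberg bond orders in the IAO basis and charges are IAO charges, at B3LYP-D3(BJ)/def2-SVP on the data set's geometries. On the two changing bonds to oxygen, at the transition state of the amino member, C6-O9 is less advanced than C7-O9. On position, the transition state is central in both members. Next come the charges on the reacting atoms. For the receiving carbon, the charge on C6 at the transition state of the amino member, 0.28 e, is more negative than that at the transition state of the hydroxy member, 0.39 e. For the migrating oxygen, the charge on O9 at the transition state of the hydroxy member, -0.35 e, is more positive than that at the transition state of the amino member, -0.57 e. For the carbon that gives up the methoxy group, the charge on C7 at the transition state of the amino member, 0.13 e, is more negative than that at the transition state of the hydroxy member, 0.16 e.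

The product side for completeness: the reaction energy in electronic energy at B3LYP-D3/TZVP in the gas phase (between the molecules of the two sides, each as the data set optimised it on its own) for the amino member, 17.0 kcal/mol, is higher than that for the hydroxy member, 13.0 kcal/mol.

And the C7-O9 distance at the transition state?

In this pair the lower barrier in electronic energy at B3LYP-D3/TZVP in the gas phase goes with the longer C7-O9 distance at the transition state.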